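I start with what the drawing tells me. One molecule is `CC(=O)[CH:5]=[N+:2]=[N-:7]`. C5 carries an acetyl group and a hydrogen, and it is bonded to N2. N2 bears the formal positive charge, and the end atom N7 bears the negative one. The other molecule is `CC/[CH:9]=[CH:8]/C=O`. C8 carries the aldehyde group. C9 carries an ethyl group. The double bond between them is drawn trans.

Now the product, `CC[C@H:9]1[N:7]=[N:2][C@H:5](C(C)=O)[C@@H:8]1C=O`. I trace the ring as drawn: C9, N7, N2, C5, C8. It has five members. Two bonds are new. C5-C8 forms. N7-C9 forms. C8-C9 drops to a single bond, and C5-N2 drops to a single bond as well. The formal charges on the two nitrogens are gone. The acetyl group and the aldehyde group end up on neighbouring ring carbons, C5 and C8. The ethyl group stands on C9, next to N7.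

At the saddle point the reacting atoms form a ring of five atoms. I commit to that picture and move on to energies.

A convention comes before any number: unless something else is named, an energy here is an electronic energy at B3LYP-D3(BJ)/def2-SVP in the gas phase, and a barrier is counted from the separated molecules. The saddle point and the minima on both sides were optimised there. Every other level is a single point on those structures.

How high is the climb at the geometry's own level? The search yields a barrier in electronic energy above the separated molecules at B3LYP-D3(BJ)/def2-SVP in the gas phase that comes to 13.9 kcal/mol. And what comes back on the product side? The ring closure comes with a reaction energy of -22.5 kcal/mol in electronic energy between the separate, relaxed molecules of the two sides at B3LYP-D3(BJ)/def2-SVP in the gas phase.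

What does a change of basis set alone do to this number? I find a barrier in electronic energy above the separated molecules at B3LYP-D3(BJ)/6-31G(d)//B3LYP-D3(BJ)/def2-SVP in the gas phase that comes to 12.4 kcal/mol. As a shift, going from B3LYP-D3(BJ)/def2-SVP to B3LYP-D3(BJ)/6-31G(d)//B3LYP-D3(BJ)/def2-SVP, in electronic energy in the gas phase, lowers the barrier, counted from the separated molecules, by 1.5 kcal/mol. The product side here has a reaction energy of -24.8 kcal/mol in electronic energy between the separate, relaxed molecules of the two sides at B3LYP-D3(BJ)/6-31G(d)//B3LYP-D3(BJ)/def2-SVP in the gas phase.

Next I take the level of the same name without the dispersion term. How high is the climb there? The single points give a barrier in electronic energy above the separated molecules at B3LYP/6-31G(d)//B3LYP-D3(BJ)/def2-SVP in the gas phase that comes to 21.3 kcal/mol. Against the starting level, going from B3LYP-D3(BJ)/def2-SVP to B3LYP/6-31G(d)//B3LYP-D3(BJ)/def2-SVP, in electronic energy in the gas phase, raises the barrier, counted from the separated molecules, by 7.3 kcal/mol. Beside it stands a reaction energy of -17.0 kcal/mol in electronic energy between the separate, relaxed molecules of the two sides at B3LYP/6-31G(d)//B3LYP-D3(BJ)/def2-SVP in the gas phase.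

One level remains, with another functional and another basis set. What is the climb there? Here I get a barrier in electronic energy above the separated molecules at M06-2X/def2-TZVP//B3LYP-D3(BJ)/def2-SVP in the gas phase that comes to 20.3 kcal/mol. The ring closure has a reaction energy of -23.4 kcal/mol in electronic energy between the separate, relaxed molecules of the two sides at M06-2X/def2-TZVP//B3LYP-D3(BJ)/def2-SVP in the gas phase. For the shift, going from B3LYP-D3(BJ)/def2-SVP to M06-2X/def2-TZVP//B3LYP-D3(BJ)/def2-SVP, in electronic energy in the gas phase, raises the barrier, counted from the separated molecules, by 6.4 kcal/mol.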